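`FC(F)[C+]([CH:7]=[CH2:6])[CH:4]=[CH2:3]>>FC(F)C1=[CH:4][CH2:3][CH2:6][CH+:7]1` and `CC(C)(C)[C+]([CH:7]=[CH2:6])[CH:4]=[CH2:3]>>CC(C)(C)C1=[CH:4][CH2:3][CH2:6][CH+:7]1`.

Read from left to right, both reactions drawn here are of one class: each is a 4 pi electrocyclic ring closure of a pentadienyl cation.

Common to both reactions is a chain of five carbon atoms: C3 is doubly bonded to C4, C6 is doubly bonded to C7, and C4 and C7 are both attached to an unlabelled central carbon that carries the formal positive charge. In the difluoromethyl member and the tert-butyl member alike, the new bond C6-C3 forms between the two methylene ends of the chain, and no bond breaks. C4-C3 drops to a single bond; C6-C7 drops to a single bond too. The one group changed from member to member stands on the central carbon: difluoromethyl in the one, tert-butyl in the other. That carbon is bonded to C4 and C7 and lies two bonds from each of C3 and C6. Each product is a ring of five carbon atoms bearing the group. In it, the group's ring carbon is doubly bonded to C4, and the formal positive charge stands on C7.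

The numbers compared are barriers at B3LYP-D3(BJ)/def2-SVP in the gas phase; both kinds of energy are computed on one set of geometries, optimised at B3LYP-D3(BJ)/def2-SVP, with the harmonic frequencies from there; gaps of 1.0 kcal/mol or less are left uncalled; for either member a barrier is the height above the reactant at its lowest located minimum; a zero-point-corrected energy holds the electronic energy and the zero-point energy of the harmonic vibrations.

In electronic energy one finds a barrier of 6.1 kcal/mol for the difluoromethyl member and of 7.8 kcal/mol for the tert-butyl member, a gap of 1.7 kcal/mol with the difluoromethyl member as the lower.

The difluoromethyl member comes to a barrier of 5.5 kcal/mol in the zero-point-corrected energy, the tert-butyl member to one of 7.3 kcal/mol; the difluoromethyl member's is the lower by 1.8 kcal/mol.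

The barriers move by -0.6 kcal/mol for the difluoromethyl member and by -0.5 kcal/mol for the tert-butyl member between electronic energy and the zero-point-corrected energy; with its sign, as the tert-butyl member's barrier less the difluoromethyl member's, the gap reads +1.7 kcal/mol and then +1.8 kcal/mol: a move of 0.1 kcal/mol.

For the 45 pairs counted in this class, which 32 reactions make up, by size, the median move is 0.6 kcal/mol for a barrier and 0.1 kcal/mol for a gap, and eight gaps of ten move by 0.2 kcal/mol or less; among the 40 pairs with a called gap in electronic energy the order is the same in the zero-point-corrected energy for 40, the other way round for none and too close to call for none; the count takes in this pair too.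

If a further pair of this class is in question, the estimate of the gap in the zero-point-corrected energy is the gap in electronic energy, to within 0.2 kcal/mol in eight cases of ten; a barrier by itself moves by 0.6 kcal/mol in the median, at least twice as far as a gap (0.1 kcal/mol); none of these numbers says how accurate the harmonic treatment is.

With 0.1 kcal/mol, the move of this pair's gap lies within the allowance of 0.2 kcal/mol; the order of the two holds, with the difluoromethyl member the lower in electronic energy as in the zero-point-corrected energy.

How often such an estimate holds was counted on some computed cases of the class; for further cases it may hold less often.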